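`C/[N:8]=[C:2](\c1ccccc1)[O:6][c:4]1ccccc1`

Start with the bonds, class. C4-N8 forms and C4-O6 breaks. O6-C2 rises to a double bond, and C2-N8 drops to a single bond.

What does that look like on the whole molecule? You begin with `C/[N:8]=[C:2](/[O:6][c:4]1ccccc1)c1ccccc1`, where a phenyl ring is bonded to O6 through its carbon C4, and N8 carries a methyl group and is double-bonded to C2. You end with `C[N:8]([C:2](=[O:6])c1ccccc1)[c:4]1ccccc1`, where that same ring is bonded to N8 and C2 has become a carbonyl carbon. The phenyl ring travels from oxygen to nitrogen within one molecule. The other phenyl ring stays on C2.

Now, what do you want to know about this step? How high is its barrier? Counted from where? And does the number stay the same when you change the level of theory on the same geometries? You need a convention in hand for that. Barriers are counted from the reactant at its lowest located minimum; unless something else is named they are given in electronic energy, in the gas phase, at ωB97M-V/def2-TZVP//B3LYP-D3(BJ)/def2-SVP.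

With that settled, what does the saddle point cost? The calculation gives a barrier in electronic energy above the reactant at its lowest located minimum at ωB97M-V/def2-TZVP//B3LYP-D3(BJ)/def2-SVP in the gas phase that comes to 40.2 kcal/mol.

Where does the count start? You have one molecule here, so a pair of separated partners does not come into it. The path has its own end, though: follow it from the saddle point towards the reactant and you arrive at a minimum, and a barrier can be counted from there too. Measured that way, you have a barrier in electronic energy above the minimum at the reactant end of the path at ωB97M-V/def2-TZVP//B3LYP-D3(BJ)/def2-SVP in the gas phase that comes to 40.2 kcal/mol.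

Now hold the geometries still and swap the level. On the geometries optimised at B3LYP-D3(BJ)/def2-SVP, the saddle point's and those of the minima on both sides, the barrier in electronic energy above the reactant at its lowest located minimum in the gas phase comes to 39.3 kcal/mol at B3LYP-D3(BJ)/def2-SVP, 43.3 kcal/mol at M06-2X/6-31G(d), 40.3 kcal/mol at ωB97X-D/def2-TZVP and 40.2 kcal/mol at ωB97M-V/def2-TZVP.

How does each compare with the level the geometries came from? Set against B3LYP-D3(BJ)/def2-SVP, M06-2X/6-31G(d)//B3LYP-D3(BJ)/def2-SVP raises the barrier, counted from the reactant at its lowest located minimum, by 3.9 kcal/mol, both in electronic energy in the gas phase. And the next one along? Set against B3LYP-D3(BJ)/def2-SVP, ωB97X-D/def2-TZVP//B3LYP-D3(BJ)/def2-SVP moves the barrier, counted from the reactant at its lowest located minimum, by 1.0 kcal/mol, which counts as about the same, both in electronic energy in the gas phase.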